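`CC(C)(C)/[CH:1]=[CH:3]/[CH2:2][Si:8](F)(F)F`

The bonds at stake are Si8-C1, which forms, and Si8-C2, which breaks, in the reaction `CC(C)(C)/[CH:1]=[CH:3]/[CH2:2][Si:8](F)(F)F>>CC(C)(C)[C@H:1]([CH:3]=[CH2:2])[Si:8](F)(F)F`. The step drawn here, read from left to right, is a 1,3-silyl shift of an allylsilane.

In the reactant, the silicon atom Si8 carries three fluorines and is bonded to the methylene carbon C2. C2 is joined to C3, and C3 is joined by a double bond to C1, which bears the tert-butyl group. In the product, Si8 is bonded to C1, so C1 now holds the silicon atom, the tert-butyl group, C3 and one hydrogen. The drawing of the product gives C1 a defined configuration, whereas the reactant holds no stereocentre. The chain of C1, C3 and C2 stays connected on both sides of the arrow, and the silicon atom passes from one end of that three-carbon unit to the other. The double bond changes place as well: C3-C1 drops to a single bond and C2-C3 rises to a double bond. The tert-butyl group stays on C1, and the three fluorines stay on Si8. Neither drawing contains a ring.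

Three matters stay open in the drawings: the position of the transition state on the path, its height, and the extent to which the two silicon-carbon bonds have changed there. These belong to the calculation, and two conventions apply to the numbers that answer them. The level is B3LYP-D3(BJ)/def2-SVP in the gas phase and the energies are given in electronic energy, unless something else is named; a barrier is counted from the minimum at the reactant end of the path. Bond orders are Wiberg bond orders in the IAO basis.

Look at Si8 and its bonds to C1 and C2: at 2% of the stretch of the path in which the bonds change the electronic energy at B3LYP-D3(BJ)/def2-SVP in the gas phase is 24.5 kcal/mol above the minimum at the reactant end of the path, with Si8-C1 at 2.69 Å (bond order 0.07), Si8-C2 at 1.86 Å (0.80).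

Where does the transition state lie? The transition state comes at 53% of the stretch of the path in which the bonds change.

How high is the barrier? The calculation finds a 45.7 kcal/mol barrier in electronic energy above the minimum at the reactant end of the path at B3LYP-D3(BJ)/def2-SVP in the gas phase. Beside it stands a 46.8 kcal/mol barrier in electronic energy above the minimum at the reactant end of the path at ωB97M-V/def2-TZVP//B3LYP-D3(BJ)/def2-SVP in the gas phase.

How far have Si8-C1 and Si8-C2 changed at the transition state, counted as a pair? The two forming and breaking bonds have made 50% of their change in bond order at the transition state, on average: by that measure (under 40% early, over 60% late) it is central; where it lies on the way, in per cent of the stretch, is another measure. The path runs in one stage.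

Return now to Si8 with its bonds to C1 and C2: at 98% of the stretch of the path in which the bonds change the electronic energy at B3LYP-D3(BJ)/def2-SVP in the gas phase is 21.3 kcal/mol above the minimum at the reactant end of the path, with Si8-C1 at 1.89 Å (bond order 0.78), Si8-C2 at 2.69 Å (0.08). The point at 98% of that stretch is not the path's end: its energy stands 19.3 kcal/mol above the minimum at the product end of the path. The step carries a 2.0 kcal/mol reaction energy in electronic energy between the minima at the two ends of the path at B3LYP-D3(BJ)/def2-SVP in the gas phase.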